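Exam question: in the step `C/[CH:6]=[CH:2]/[CH:1]=[CH:9]/Cl.C[CH:7]=[O:3]>>C[C@H:6]1[CH:2]=[CH:1][C@@H:9](Cl)[C@H:7](C)[O:3]1`, which bonds are new on the product side, which bonds lose their double character, and what does the calculation give for the two sides?

The step drawn here, read from left to right, is a hetero-Diels-Alder reaction of a diene with a heterodienophile.

A methyl group sits on C6 and a chlorine on C9, the two ends of the diene, whose double bonds C2-C6 and C9-C1 are both drawn trans. A methyl group and a hydrogen sit on C7, the carbonyl carbon of the heterodienophile acetaldehyde, and its oxygen O3 is the other atom that gains a bond. Two bonds are new on the product side: C9-C7 joins the chlorine-bearing end of the diene to the carbonyl carbon, and C6-O3 joins the methyl-bearing end to the oxygen. C7-O3 drops to a single bond, C2-C6 drops to a single bond, C9-C1 drops to a single bond, and C1-C2 rises to a double bond. The one product molecule is a ring of six atoms with oxygen as its one heteroatom, and C6, C7 and C9 are drawn as stereocentres.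

Each reaction energy is the difference between the separate, relaxed molecules of the two sides: what the product side has, less what the reactant side has; in this class two molecules become one; geometries, harmonic frequencies and energies are all computed at B3LYP-D3(BJ)/def2-SVP in the gas phase. This step has an electronic reaction energy of -26.4 kcal/mol; with zero-point energy it stands at -20.6 kcal/mol: a correction of +5.8 kcal/mol. Every vibration keeps some energy even at absolute zero, its zero-point energy; two molecules end as one, so free motion has turned into further vibrations, and the product side holds more zero-point energy. Taking every class together, over 22,029 computed steps in which two molecules become one, none larger than 28 non-hydrogen atoms, the corrections centre on a median of +4.5 kcal/mol, with four in five between +3.4 kcal/mol and +5.6 kcal/mol; without a class to go by, the estimate is the electronic reaction energy plus 4.5 kcal/mol, give or take 1.1 kcal/mol. That margin comes from the classes counted, most of them cycloadditions, and holds less often outside them. +5.0 kcal/mol is the median correction of 648 counted steps of this one class; four in five of them lie from +3.4 kcal/mol to +5.7 kcal/mol; the step told here stands over that range. The reaction energy with zero-point energy of a further step of this class is estimated by its electronic reaction energy plus 5.0 kcal/mol, the margin being 1.6 kcal/mol, that range's farthest reach from its median; the two margins come from how far the corrections scatter; the error of the level itself is in neither. On this step, by the count of molecules alone, -26.4 kcal/mol plus 4.5 kcal/mol gives -21.9 kcal/mol, 1.3 kcal/mol from the computed -20.6 kcal/mol: outside the count's margin of 1.1 kcal/mol. By the class's median, -26.4 kcal/mol plus 5.0 kcal/mol, the estimate for this step is -21.4 kcal/mol: a gap of 0.8 kcal/mol to the computed -20.6 kcal/mol, inside the class's margin of 1.6 kcal/mol; the nearer estimate is the class's; a step beyond the end of the class's range that lies nearer the median can still lie inside the class's margin, which is that range's longer side.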